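In this case the forecaster had the drawn structures, the bonds that change and the question before it; it had no number from the calculation, and so no length, charge or energy to lean on. The reaction as drawn is `C[Si](C)(C)CC[CH2:3][C:5](=O)[CH:2]=[N+:7]=[N-:8]>>C[Si](C)(C)CC[CH2:3][CH:2]=[C:5]=O.[N:7]#[N:8]`. The step drawn here, read from left to right, is a Wolff rearrangement.

On the left, C5 carries the carbonyl oxygen and stands between C3, a methylene carbon of the chain that ends in the trimethylsilyl group, and C2, which bears the diazo group through N7. On the right, C3 is bonded to C2, C2 and C5 share a double bond, C5 keeps its oxygen, and N7 and N8 leave as dinitrogen. In the same step C3-C2 forms, C3-C5 breaks and C2-N7 breaks.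

The forecaster judged the chain at C3 to be an ordinary alkyl migrator. It reasoned that the migration would only be beginning at the transition state. The forming C3-C2 bond should then still be long, and C3-C5 should be stretched only modestly from a normal single-bond length. The forecaster concluded that the transition state would be early. The forecaster argued that a strong carbon-nitrogen double bond must go with only partial compensation at the transition state, and that this would fix the height of the barrier. The forecaster guessed a value for the barrier and for each of the two bonds at the migrating carbon.

What does the calculation give for these items, taken in turn? The height of the climb is the natural place to begin. Unless something else is named, an energy here is an electronic energy at ωB97M-V/def2-TZVP on geometries from B3LYP-D3(BJ)/def2-SVP in the gas phase, and a barrier is counted from the minimum at the reactant end of the path. Does a continuum medium move the barrier? Acetonitrile comes first: going from the gas phase to a conductor-like polarizable continuum model of acetonitrile at B3LYP-D3(BJ)/def2-SVP, in electronic energy, moves the barrier, counted from the reactant at its lowest located minimum, by 0.7 kcal/mol, which counts as about the same; going from the gas phase to the SMD (solvation model based on density) continuum model of acetonitrile at B3LYP-D3(BJ)/def2-SVP, in electronic energy, moves the barrier, counted from the reactant at its lowest located minimum, by 0.0 kcal/mol, which counts as about the same. Toluene is next: going from the gas phase to a conductor-like polarizable continuum model of toluene at B3LYP-D3(BJ)/def2-SVP, in electronic energy, moves the barrier, counted from the reactant at its lowest located minimum, by 0.4 kcal/mol, which counts as about the same; going from the gas phase to the SMD (solvation model based on density) continuum model of toluene at B3LYP-D3(BJ)/def2-SVP, in electronic energy, moves the barrier, counted from the reactant at its lowest located minimum, by 0.7 kcal/mol, which counts as about the same. Now the height itself. With the saddle point and the minima on both sides kept as optimised at B3LYP-D3(BJ)/def2-SVP, the barrier in electronic energy above the minimum at the reactant end of the path in the gas phase comes to 43.6 kcal/mol at B3LYP-D3(BJ)/def2-SVP, 37.7 kcal/mol at B3LYP-D3(BJ)/def2-TZVP, 36.8 kcal/mol at M06-2X/6-311+G(d,p), 40.7 kcal/mol at M06-2X/6-31G(d) and 33.6 kcal/mol at ωB97M-V/def2-TZVP. On the last of these values, the blind forecast of 28.0 kcal/mol for the barrier in electronic energy above the minimum at the reactant end of the path at ωB97M-V/def2-TZVP//B3LYP-D3(BJ)/def2-SVP in the gas phase lies 5.6 kcal/mol under the calculated value. The step as a whole comes to a -33.3 kcal/mol reaction energy in electronic energy between the minima at the two ends of the path at ωB97M-V/def2-TZVP//B3LYP-D3(BJ)/def2-SVP in the gas phase.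

The geometry comes next, and the two ends of the path give the scale, with C3-C5 at 1.52 Å at the reactant end of the path and C2-N7 at 1.31 Å, and then C3-C2 at 1.51 Å at the product end of the path. Of the two bonds at the migrating carbon, the new one comes to C3-C2 at 2.23 Å at the transition state. The forecast of 2.25 Å for C3-C2 is 0.02 Å longer than the calculated value and counts as a hit. The other bond at that carbon appears with C3-C5 at 1.59 Å. The forecast of 1.62 Å for C3-C5 is 0.03 Å longer than the calculated value and counts as a hit. The bond to the departing nitrogen stands with C2-N7 at 2.16 Å.

How far each bond has come is the remaining question. The charges are IAO charges and the bond orders are of Wiberg's kind, in the IAO basis, at B3LYP-D3(BJ)/def2-SVP. The three bonds that form or break carry C3-C2 with a bond order of 0.17 at the transition state, C3-C5 with a bond order of 0.80 and C2-N7 with a bond order of 0.23. Two further bonds appear here with C5-C2 with a bond order of 1.36 and N7-N8 with a bond order of 2.95. As for progress, C3-C2 stands at 17% of its change in bond order, and C3-C5 stands at 18% of its change in bond order. C2-N7 stands at 83% of its change in bond order. The three forming and breaking bonds have made 39% of their change in bond order on average, with a synchronicity of 0.44 at the transition state. For N7 the comparison is 0.26 e on N7 at the reactant end of the path beside 0.05 e on N7 at the transition state. For C2 it is -0.30 e on C2 at the reactant end of the path beside -0.23 e on C2 at the transition state. Along the path the bonds change in one stage. The blind forecast that the transition state would be early holds: this is an early transition state.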